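Start with what you can read off the drawing, `[N-:7]=[N+:5]=[O:3].CC(C)(C)O/[CH:4]=[CH:9]/C>>CC(C)(C)O[C@H:4]1[N:7]=[N:5][O:3][C@@H:9]1C`: C4 carries a tert-butoxy group through its oxygen, and C9 carries a methyl group. Nitrous oxide has no substituent at all, with N7 and O3 as its two ends and N5 between them. Which bonds must change? N7-C4 and O3-C9 form, while C9-C4 and O3-N5 each drop to a single bond. The product is a ring of five atoms. The step drawn here, read from left to right, is a 1,3-dipolar cycloaddition of nitrous oxide to an alkene.

What would you forecast from that alone? The forecaster reasoned that nitrous oxide would be a reluctant partner. It expected the stiff linear chain to bend and give up much of its stabilisation on the way up. It reasoned that the tert-butoxy group on C4 would raise the occupied frontier orbital and concentrate its density on C9. The forecaster expected the electronically preferred pairing to join N7 to C9 and O3 to C4. It reasoned that the reverse pairing drawn here would profit only in part from polarity matching. The tert-butoxy group beside N7 should add to the cost. The forecaster therefore expected a barrier above that of a well-matched case.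

And the energy of the step as a whole? The forecaster reasoned that two new single bonds replacing one alkene pi bond and one pi component of the dipole would release energy. It expected the weak nitrogen-oxygen single bond and the lost stabilisation of the dipole to offset part of that release, which should leave the product moderately below the reactants.

Now to the numbers, with one convention first: unless something else is named, an energy here is an electronic energy at ωB97M-V/def2-TZVP on geometries from B3LYP-D3(BJ)/def2-SVP in the gas phase and a barrier is counted from the separated molecules. How high is the saddle point? The calculation places it at a barrier of 29.6 kcal/mol above the separated molecules, in electronic energy at ωB97M-V/def2-TZVP//B3LYP-D3(BJ)/def2-SVP in the gas phase. On that height, the blind forecast of 31.0 kcal/mol for the barrier in electronic energy above the separated molecules at ωB97M-V/def2-TZVP//B3LYP-D3(BJ)/def2-SVP in the gas phase proved 1.4 kcal/mol too high, which counts as a hit.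

What happens when you change the method? Keeping the structures of the saddle point and of the minima on both sides as B3LYP-D3(BJ)/def2-SVP gave them, the barrier in electronic energy above the separated molecules in the gas phase is 24.0 kcal/mol at B3LYP-D3(BJ)/def2-SVP, 27.2 kcal/mol at M06-2X/6-31G(d), 28.9 kcal/mol at ωB97X-D/6-311+G(d,p), 29.2 kcal/mol at ωB97X-D/def2-SVP and 29.6 kcal/mol at ωB97M-V/def2-TZVP. Take the changes one at a time. First, in electronic energy in the gas phase, the change from B3LYP-D3(BJ)/def2-SVP to M06-2X/6-31G(d)//B3LYP-D3(BJ)/def2-SVP raises the barrier, counted from the separated molecules, by 3.2 kcal/mol. Second, in electronic energy in the gas phase, the change from B3LYP-D3(BJ)/def2-SVP to ωB97X-D/6-311+G(d,p)//B3LYP-D3(BJ)/def2-SVP raises the barrier, counted from the separated molecules, by 4.9 kcal/mol. Third, in electronic energy in the gas phase, the change from B3LYP-D3(BJ)/def2-SVP to ωB97X-D/def2-SVP//B3LYP-D3(BJ)/def2-SVP raises the barrier, counted from the separated molecules, by 5.2 kcal/mol.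

And what about a surrounding medium? You have four cases to look at. In the first, the barrier, counted from the separated molecules, moves by 0.1 kcal/mol on the way from the gas phase into a conductor-like polarizable continuum model of toluene, at B3LYP-D3(BJ)/def2-SVP, in electronic energy: the two values count as about the same. In the second, the barrier, counted from the separated molecules, falls by 1.1 kcal/mol on the way from the gas phase into the SMD (solvation model based on density) continuum model of toluene, at B3LYP-D3(BJ)/def2-SVP, in electronic energy. In the third, the barrier, counted from the separated molecules, moves by 0.0 kcal/mol on the way from the gas phase into a conductor-like polarizable continuum model of acetonitrile, at B3LYP-D3(BJ)/def2-SVP, in electronic energy: the two values count as about the same. In the fourth, the barrier, counted from the separated molecules, falls by 1.7 kcal/mol on the way from the gas phase into the SMD (solvation model based on density) continuum model of acetonitrile, at B3LYP-D3(BJ)/def2-SVP, in electronic energy.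

Where does the step lead? The step shows a reaction energy that comes to -14.0 kcal/mol between the separate, relaxed molecules of the two sides, in electronic energy at ωB97M-V/def2-TZVP//B3LYP-D3(BJ)/def2-SVP in the gas phase. The blind forecast of -17.0 kcal/mol for the reaction energy in electronic energy between the separate, relaxed molecules of the two sides at ωB97M-V/def2-TZVP//B3LYP-D3(BJ)/def2-SVP in the gas phase proved 3.0 kcal/mol too low. The path shows a reaction energy that comes to -10.2 kcal/mol between the minima at the two ends of the path, in electronic energy at ωB97M-V/def2-TZVP//B3LYP-D3(BJ)/def2-SVP in the gas phase. The path also shows a reaction energy that comes to -3.4 kcal/mol between the minima at the two ends of the path, in electronic energy at B3LYP-D3(BJ)/def2-SVP in the gas phase.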